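Two bonds have to be made across `CC(C)/[CH:7]=[S+:3]/[O-:8].CS(=O)(=O)[C:4](C)=[CH2:6]>>CC(C)[C@@H:7]1[S:3][O:8][C@:4](C)(S(C)(=O)=O)[CH2:6]1`, and they are C7-C6 and O8-C4. C7-S3 drops to a single bond, and C6-C4 drops to a single bond. S3 and O8 are drawn singly bonded on both sides.

What does the reactant with the isopropyl group bring? C7 carries that group and one hydrogen and is double-bonded to S3. S3 bears a formal positive charge and is joined to O8, which bears a formal negative charge. So the reacting unit of this molecule is the chain of C7, S3 and O8, with its two ends at C7 and O8.

What does the other reactant bring? C4 carries a methyl group and a methylsulfonyl group and is double-bonded to C6, a methylene end. The sulfonyl sulfur is a different atom from S3, and its two double bonds to oxygen are drawn alike on both sides of the reaction.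

Which end meets which? In the product, C7 is joined to the methylene end C6, and O8 is joined to C4, the carbon with the methyl and methylsulfonyl groups.

What ring comes out? Going round the product as drawn leads from C7 to S3, O8, C4, C6 and back to C7, a ring of five atoms with sulfur and oxygen as neighbours. The formal charges on S3 and O8 are gone, and S3 now has two single bonds, one to C7 and one to O8. C7 keeps its isopropyl group and its hydrogen, C4 keeps its methyl and methylsulfonyl groups, and both carbons are stereocentres as drawn.

What is the transition state like in outline? It is endo, and its reacting atoms, C7, C6, C4, O8 and S3, form a ring of five atoms.

What does it cost to reach it?

Energies are electronic, at B3LYP-D3(BJ)/def2-SVP; the barrier is counted from the complex of the two partners; each number in a solvent rests on single points at the gas-phase geometries and is set against the gas phase; 0.5 kcal/mol or less counts as about the same. The calculation finds a barrier of 12.7 kcal/mol in the gas phase.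

For acetonitrile, the conductor-like model raises the barrier by 0.1 kcal/mol; SMD lowers it by 0.5 kcal/mol: both count as about the same as in the gas phase. For toluene, the conductor-like model leaves the barrier unchanged to the tenth of a kcal/mol; SMD lowers it by 0.3 kcal/mol: both count as about the same as in the gas phase. Between the two solvents in the conductor-like model the barrier differs by 0.1 kcal/mol, which counts as about the same.

The charges are IAO charges. The labelled atoms are C7, S3 and O8 of the one reactant and C4 and C6 of the other, and at them C7-C6 forms, O8-C4 forms, C7-S3 drops to a single bond and C6-C4 drops to a single bond. The labelled atoms bear 0.41 e less charge, whatever its sign, at the transition state than at the reactant end of the path. Of every 100 steps computed alike whose labelled atoms bear over 0.10 e less charge, signs aside, at the transition state, acetonitrile in the conductor-like model lowers the barrier in 31, leaves it about the same in 35 and raises it in 34: this step is one of the 35 with about the same barrier; in SMD acetonitrile leaves this step's barrier about the same. A basis as small as def2-SVP describes oxidised sulfur poorly. On the same geometries the more reliable ωB97M-V/def2-TZVP gives this step a gas-phase barrier of 20.5 kcal/mol.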